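Let us begin with what the forecaster could see, and what it could not. It had the drawn structures, the bonds that change and the setting of the calculation, and it had no number at all. You get the same view: `C([N:2](Cc1cc2c(ncc(NC(=O)c3ccccc3Br)c2)[nH]1)C(C)(C)C)CC[CH2:5][Br:1]>>C(Nc1cnc2c(c1)cc(C[N+:2]1(C(C)(C)C)CCC[CH2:5]1)[nH]2)(=O)c1c(Br)cccc1.[Br-:1]`. In kind, the step is a displacement of bromide by an amine of the same chain, which closes a ring. In the reactant N2 bears a tert-butyl group, a methylene arm to a fused ring system and a four-carbon chain, and the end of that chain is C5, which carries Br1. Which bonds change? N2-C5 forms and C5-Br1 breaks. The product holds a five-membered ring around a cationic nitrogen, and bromide stands beside it as an anion.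

What would you reason from that? The forecaster reasoned that the step would turn a neutral molecule into a cation paired with an anion. It expected that separation to cost energy in the gas phase, since only the attraction within the pair could pay for it. The forecaster judged that the tert-butyl group would take back part of the nitrogen's nucleophilicity. The hydrogen on the ring nitrogen might turn toward the departing bromide and steady the growing negative charge. The forecaster concluded that such help would put the barrier beneath that of a plain amine alkylation in the gas phase. And the geometry? It expected the carbon-bromine bond to be strongly stretched at the saddle point. It expected the forming nitrogen-carbon bond to stay long, held back by the ring and the tert-butyl group.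

Now turn to the calculation. Both energies and geometries were produced by the neural network potential OrbMol v2. Barriers start from the path's first minimum, as gas-phase electronic energy. How high is the climb? The step has a barrier that comes to 27.4 kcal/mol. The blind forecast of 23.0 kcal/mol for the barrier ended up 4.4 kcal/mol too low. Next comes a reaction energy that comes to 2.9 kcal/mol from the first minimum to the last, where the products remain together as an ion pair. The barrier rests on one starting conformer.

What does the saddle point look like? GFN2-xTB provided the bond orders, of Wiberg's kind. The optimised structure carries an N2-C5 bond order of 0.35 at the saddle and a C5-Br1 bond order of 0.52. Take the bond to bromine: the calculation yields a C5-Br1 distance of 1.95 Å at the path's start and C5-Br1 at 2.54 Å in the transition structure. The forecast of 2.55 Å for C5-Br1 came out 0.01 Å too long. And the bond that closes the ring? Here you find an N2-C5 distance of 1.53 Å at the product end and N2-C5 at 2.02 Å at the transition state. The guess of 2.05 Å for N2-C5 was 0.03 Å too long. The potential imitates ωB97M-V/def2-TZVPD. The reaction energy is uphill only because nothing solvates the ions in the gas phase: in a polar solvent such a ring closure runs downhill, to the ammonium salt.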